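The alkene `CO/[CH:11]=[CH:6]/C#N` has a methoxy group on C11 and a cyano group on C6, and these two carbons share the double bond. In `[cH:1]1[cH:2][cH:10][n:9][n:7][cH:4]1`, C10 is bonded to N9 and C4 to N7, with N9 and N7 bonded to each other and C1 and C2 closing the ring. As drawn: `[cH:1]1[cH:2][cH:10][n:9][n:7][cH:4]1.CO/[CH:11]=[CH:6]/C#N>>CO[C@H:11]1[C@@H:10]2[CH:2]=[CH:1][C@@H:4]([N:7]=[N:9]2)[C@@H:6]1C#N`. New bonds form at C10-C11 and C4-C6. C11-C6 drops to a single bond, while N9-N7 and C1-C2 each rise to a double bond. As drawn, from left to right, this step is a Diels-Alder reaction of an azine with an alkene or allene.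

The forecaster reasoned that the methoxy and cyano groups would polarize the alkene and lower the barrier somewhat. The forecaster judged that disrupting the aromatic ring and bending the two ring carbons out of plane would remain the main cost. The forecaster reasoned that two new carbon-carbon sigma bonds would be bought with one carbon-carbon pi bond and the aromatic pi system of the ring. It expected the lost aromatic stabilization to offset the gain, and it judged the step moderately downhill overall.

For the numbers, what follows is electronic energy at ωB97M-V/def2-TZVP on geometries from B3LYP-D3(BJ)/def2-SVP in the gas phase, with each barrier counted from the separated molecules, wherever nothing else is named. The calculation puts the saddle point at a 32.2 kcal/mol barrier at ωB97M-V/def2-TZVP//B3LYP-D3(BJ)/def2-SVP in the gas phase, in electronic energy, above the separated molecules. The blind forecast of 26.0 kcal/mol for the barrier in electronic energy above the separated molecules at ωB97M-V/def2-TZVP//B3LYP-D3(BJ)/def2-SVP in the gas phase was 6.2 kcal/mol too low.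

Now the kinds of energy, one at a time. Zero-point energy comes in first and gives a 33.1 kcal/mol barrier at ωB97M-V/def2-TZVP//B3LYP-D3(BJ)/def2-SVP in the gas phase, in electronic energy with zero-point energy, above the separated molecules. Enthalpy gives a 32.5 kcal/mol barrier at ωB97M-V/def2-TZVP//B3LYP-D3(BJ)/def2-SVP in the gas phase, in enthalpy, above the separated molecules. Free energy brings a 46.0 kcal/mol barrier at ωB97M-V/def2-TZVP//B3LYP-D3(BJ)/def2-SVP in the gas phase, in free energy (harmonic, 1 atm), above the separated molecules. On the geometry's own level, the barrier, counted from the separated molecules, rises by 13.8 kcal/mol when free energy (harmonic, 1 atm) takes the place of electronic energy at B3LYP-D3(BJ)/def2-SVP in the gas phase. The treatment of low modes after Grimme gives each vibration an entropy between that of a harmonic oscillator and that of a free rotor, the softer the vibration the closer to the rotor, while zero-point energy and enthalpy stay harmonic. That treatment yields a 46.3 kcal/mol barrier at ωB97M-V/def2-TZVP//B3LYP-D3(BJ)/def2-SVP in the gas phase, in free energy (low modes after Grimme, 1 atm), above the separated molecules. Changing the standard state gives a 44.1 kcal/mol barrier at ωB97M-V/def2-TZVP//B3LYP-D3(BJ)/def2-SVP in the gas phase, in free energy (harmonic, 1 M), above the separated molecules and a 44.4 kcal/mol barrier at ωB97M-V/def2-TZVP//B3LYP-D3(BJ)/def2-SVP in the gas phase, in free energy (low modes after Grimme, 1 M), above the separated molecules.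

Next, the level of theory. With the saddle point and the minima on both sides kept as optimised at B3LYP-D3(BJ)/def2-SVP, the barrier in electronic energy above the separated molecules in the gas phase comes to 29.7 kcal/mol at B3LYP-D3(BJ)/def2-SVP, 29.2 kcal/mol at B3LYP-D3(BJ)/6-31G(d), 25.4 kcal/mol at PBE0-D3(BJ)/def2-SVP, 28.5 kcal/mol at PBE0-D3(BJ)/def2-TZVP and 32.2 kcal/mol at ωB97M-V/def2-TZVP. Taken against the geometry's own level, in electronic energy in the gas phase, the change from B3LYP-D3(BJ)/def2-SVP to B3LYP-D3(BJ)/6-31G(d)//B3LYP-D3(BJ)/def2-SVP moves the barrier, counted from the separated molecules, by 0.5 kcal/mol: the two values count as about the same. Then in electronic energy in the gas phase, the change from B3LYP-D3(BJ)/def2-SVP to PBE0-D3(BJ)/def2-SVP//B3LYP-D3(BJ)/def2-SVP lowers the barrier, counted from the separated molecules, by 4.3 kcal/mol. The last comparison: in electronic energy in the gas phase, the change from B3LYP-D3(BJ)/def2-SVP to PBE0-D3(BJ)/def2-TZVP//B3LYP-D3(BJ)/def2-SVP lowers the barrier, counted from the separated molecules, by 1.2 kcal/mol.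

At B3LYP-D3(BJ)/def2-SVP, in electronic energy, a conductor-like polarizable continuum model of toluene in place of the gas phase raises the barrier, counted from the separated molecules, by 2.1 kcal/mol, and at B3LYP-D3(BJ)/def2-SVP, in electronic energy, the SMD (solvation model based on density) continuum model of toluene in place of the gas phase raises the barrier, counted from the separated molecules, by 2.6 kcal/mol. At B3LYP-D3(BJ)/def2-SVP, in electronic energy, a conductor-like polarizable continuum model of acetonitrile in place of the gas phase raises the barrier, counted from the separated molecules, by 4.1 kcal/mol, and at B3LYP-D3(BJ)/def2-SVP, in electronic energy, the SMD (solvation model based on density) continuum model of acetonitrile in place of the gas phase raises the barrier, counted from the separated molecules, by 4.0 kcal/mol.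

The path ends at a 5.2 kcal/mol reaction energy at ωB97M-V/def2-TZVP//B3LYP-D3(BJ)/def2-SVP in the gas phase, in electronic energy, between the minima at the two ends of the path. The geometry's own level gives a 13.1 kcal/mol reaction energy at B3LYP-D3(BJ)/def2-SVP in the gas phase, in electronic energy, between the minima at the two ends of the path. The separated molecules show a -4.5 kcal/mol reaction energy at ωB97M-V/def2-TZVP//B3LYP-D3(BJ)/def2-SVP in the gas phase, in electronic energy, between the separate, relaxed molecules of the two sides. The blind forecast of -14.0 kcal/mol for the reaction energy in electronic energy between the separate, relaxed molecules of the two sides at ωB97M-V/def2-TZVP//B3LYP-D3(BJ)/def2-SVP in the gas phase was 9.5 kcal/mol too low.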